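Notes on one fork, for later. Both paths start from the same two molecules, `C[C:6](C)=[S+:4][O-:8]` and `C[C:1]#[C:9]c1cccc(F)c1`. What differs is which alkyne carbon each end of the sulfur-bearing molecule bonds to.

Reading the sulfur-bearing molecule: C6 carries two methyl groups and is double-bonded to S4, S4 carries the formal plus charge, and O8 on S4 carries the formal minus charge. That makes a chain of three atoms with C6 and O8 at its ends. Reading the alkyne: C1 and C9 share the triple bond, C1 carries a methyl group and C9 carries the fluorophenyl ring. Joining the two chain ends to the two alkyne carbons closes a ring of five atoms, and there are two ways to line the molecules up.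

Path 1 is `C[C:6](C)=[S+:4][O-:8].C[C:1]#[C:9]c1cccc(F)c1>>C[C:6]1(C)[S:4][O:8][C:9](c2cccc(F)c2)=[C:1]1C`. Here C6-C1 forms and O8-C9 forms. Walking round the drawn ring of `C[C:1]1=[C:9](c2cccc(F)c2)[O:8][S:4][C:6]1(C)C` gives C6, S4, O8, C9, C1 and back to C6. The oxygen ends up on the carbon with the fluorophenyl ring.

Path 2 is `C[C:6](C)=[S+:4][O-:8].C[C:1]#[C:9]c1cccc(F)c1>>C[C:6]1(C)[S:4][O:8][C:1](C)=[C:9]1c1cccc(F)c1`. Here C6-C9 forms and O8-C1 forms. Walking round the drawn ring of `C[C:1]1=[C:9](c2cccc(F)c2)[C:6](C)(C)[S:4][O:8]1` gives C6, S4, O8, C1, C9 and back to C6. The oxygen ends up on the carbon with the methyl group.

The remaining changes are shared. C6-S4 drops to a single bond and C1-C9 drops to a double bond. S4 stays bonded to both C6 and O8, and the formal charges on S4 and O8 are gone in both drawn products.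

What is open? Which pairing has the lower barrier, and by how much? How evenly have the two new bonds grown at each transition state? Where does the charge stand on O8, C1 and C9? And how do the two products compare in energy?

Start with what the two transition states share. Bond orders are Wiberg bond orders in the IAO basis and charges are IAO charges, at B3LYP-D3(BJ)/def2-SVP. The transition state is early in both paths. At each saddle point the reacting atoms form a ring of five atoms. The two paths are about the same in the mean share of their change in bond order that the two forming bonds have made and the charge on C6, all at the transition state.

That leaves the differences, and the alkyne carbons come next. The carbon that meets C6 is C1 on path 1 and C9 on path 2. The carbon that meets O8 is C9 on path 1 and C1 on path 2. The two alkyne carbons carry -0.07 e on C1 at the transition state of path 1 and 0.02 e on C9. On the other pairing they carry -0.13 e on C9 at the transition state of path 2 and 0.08 e on C1.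

Now the heights of the two saddle points. What follows is electronic energy at ωB97M-V/def2-TZVP on geometries from B3LYP-D3(BJ)/def2-SVP in the gas phase wherever nothing else is named, with each barrier counted from the separated molecules. From path 2 to path 1 the barrier in electronic energy above the separated molecules at ωB97M-V/def2-TZVP//B3LYP-D3(BJ)/def2-SVP in the gas phase goes up by 3.7 kcal/mol, from 22.6 kcal/mol to 26.3 kcal/mol. For the verdict, path 2 is favoured over path 1, of the paths computed.

Next, what sets the two transition states apart, one question at a time. How evenly have the two new bonds grown? The synchronicity at the transition state of path 2, 0.89, is larger than that at the transition state of path 1, 0.74. Which of the two new bonds has come further on path 1? C6-C1 is further along than O8-C9 at the transition state of path 1. And the oxygen end of the chain? The charge on O8 at the transition state of path 2, -0.68 e, is more positive than that at the transition state of path 1, -0.72 e.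

The drawn products hold the same atoms and differ in which group stands on the ring carbon bonded to O8. How do they compare? The reaction energy in electronic energy between the separate, relaxed molecules of the two sides at ωB97M-V/def2-TZVP//B3LYP-D3(BJ)/def2-SVP in the gas phase on path 1, -44.9 kcal/mol, is higher than that on path 2, -47.0 kcal/mol.

One more pair of barriers for later reference. The barrier in electronic energy above the separated molecules at B3LYP-D3(BJ)/def2-SVP in the gas phase on path 1, 16.4 kcal/mol, is higher than that on path 2, 12.4 kcal/mol.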